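`COC(=O)[C:1]1=[C:9](F)[C@H:5]2O[C@@H:2]1[CH:6]=[CH:4]2`

Start with what the drawing can vouch for. The ester group sits on C1 and the fluorine on C9, and these two carbons share a double bond. C1 is bonded to C2 and C9 to C5, and C2 and C5 are the two bridgeheads, linked to each other through the oxygen. The other double bond, between C4 and C6, carries only hydrogens, with C6 on C2 and C4 on C5. Neither the ester group nor the fluorine stands on a carbon of that second double bond; each stands on a carbon next to a bridgehead.

The step as drawn runs `COC(=O)[C:1]1=[C:9](F)[C@H:5]2O[C@@H:2]1[CH:6]=[CH:4]2>>COC(=O)[c:1]1[c:9](F)[cH:5]o[cH:2]1.[CH:4]#[CH:6]`.

As drawn, from left to right, this step is a retro-Diels-Alder loss of an alkyne from a 7-oxanorbornadiene to a furan.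

What must change can be read by laying the two sides against each other. Two bonds break, C5-C4 and C2-C6, and C4 and C6 leave as the alkyne `C#C`. C2, C1, C9, C5 and the oxygen remain as the ring of `COC(=O)[c:1]1[cH:2]o[cH:5][c:9]1F`. In that ring as drawn, C1-C2 and C5-C9 rise to double bonds, and C9-C1 drops to a single bond.

A drawing says which bonds must go, but it cannot say what the move costs or how it runs, so a forecast comes next. The forecaster reasoned that the new furan ring would pay for the loss of the two single bonds, and it expected the transition state to lie central for that reason. The forecaster reasoned that any character building up at C2 would spread into the ester-bearing alkene, so C2-C6 should give way ahead of C5-C4. The forecaster thought that the fluorine would help C5 by induction alone, and that this help would be weaker. The forecaster pictured a single stage through one transition state, with no intermediate along the way. The forecaster also guessed a figure for the barrier.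

Each of these claims needs a number. Is the path one stage? How high is its top, and where does that top stand? Do the two breaking bonds go one after the other? Two conventions come with the numbers. Energies are given in electronic energy at B3LYP-D3(BJ)/def2-SVP in the gas phase, unless something else is named, and a barrier is counted from the minimum at the reactant end of the path. Likewise, by bond order is meant the Wiberg bond order in the IAO basis.

The two breaking bonds are the thing to watch, so the opening question is what they look like at the low end of the stretch.

At 4% of the stretch of the path in which the bonds change the electronic energy at B3LYP-D3(BJ)/def2-SVP in the gas phase is 7.4 kcal/mol above the minimum at the reactant end of the path, with C5-C4 at 1.74 Å (bond order 0.87), C2-C6 at 1.62 Å (0.92).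

Does the path pause anywhere, with a minimum between its two ends? The blind forecast that the path would run in one stage holds: the path has a single stage.

How high, then, is the top of the climb? The calculation gives the step a barrier of 38.7 kcal/mol in electronic energy above the minimum at the reactant end of the path at B3LYP-D3(BJ)/def2-SVP in the gas phase. Beside it stands a barrier of 43.6 kcal/mol in electronic energy above the minimum at the reactant end of the path at ωB97M-V/def2-TZVP//B3LYP-D3(BJ)/def2-SVP in the gas phase. The blind forecast of 30.0 kcal/mol for the barrier in electronic energy above the minimum at the reactant end of the path at B3LYP-D3(BJ)/def2-SVP in the gas phase lies 8.7 kcal/mol under the calculated value.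

A height says nothing about position, so the next thing to ask is where the top stands among the bond changes. The transition state lies at 54% of the stretch of the path in which the bonds change. The blind forecast that the transition state would be central does not hold: judged by how far the bond changes have come, the transition state is late.

That leaves the two breaking bonds taken one at a time. Each has its own midpoint, and the two midpoints are what a sceptic asks to see. C5-C4 is half changed at 43% of the stretch of the path in which the bonds change, and C2-C6 is half changed at 49% of that stretch. The sequence: the blind forecast that C2-C6 would change before C5-C4 along the path has the numbers leaning against it: they put C5-C4 ahead, though not by enough on every measure for a firm call.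

One more look at the pair is owed, toward the close of the stretch, to see what remains of the two bonds.

At 96% of the stretch of the path in which the bonds change the electronic energy at B3LYP-D3(BJ)/def2-SVP in the gas phase is 24.7 kcal/mol above the minimum at the reactant end of the path, with C5-C4 at 2.66 Å (bond order 0.05), C2-C6 at 2.55 Å (0.06). At 96% of that stretch the path is not yet at its end: the energy there lies 12.3 kcal/mol above the minimum at the product end of the path. The step carries a reaction energy of 12.4 kcal/mol in electronic energy between the minima at the two ends of the path at B3LYP-D3(BJ)/def2-SVP in the gas phase.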